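Start with the drawn structures. In `C/[CH:4]=[CH:2]\[C:7](N)=[CH:9]\C>>C[CH:4]1[CH:2]=[C:7](N)[CH:9]1C` a diene closes to a four-membered ring. C4 and C9 are the two ends of the chain, and C9-C4 forms. C4 carries a methyl group and a hydrogen atom. C7, next to C9, carries the amino group. C9 carries a methyl group and a hydrogen atom. In `C/[CH:4]=[CH:2]\[C:7](N)=[C:9](\C)O>>C[CH:4]1[CH:2]=[C:7](N)[C:9]1(C)O` that hydrogen atom on C9 is replaced by a hydroxy group, and nothing else is touched. The change therefore sits directly on an atom that gains a bond.

What would one expect from that alone? The forecaster reasoned that the oxygen atom would stabilise the open diene by donating into its double bond, and that this help would be gone once C9 is saturated in the ring. It reasoned that the two groups on C9 would have to rotate during closure, one of them turning inward toward the group on C4. With hydrogen on C9 the small atom could turn inward at low cost, the forecaster thought. With the hydroxy group a heavier group would have to go inside, whichever one turns. The forecaster concluded that the hydroxy group should make closure harder by a moderate margin.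

Now the energies: what follows is electronic energy at ωB97M-V/def2-TZVP on geometries from B3LYP-D3(BJ)/def2-SVP in the gas phase wherever nothing else is named, with each barrier counted from the minimum at the reactant end of the path. On which member closes with less effort, the blind forecast that the hydrogen member would have the lower barrier holds: the barrier in electronic energy above the minimum at the reactant end of the path at ωB97M-V/def2-TZVP//B3LYP-D3(BJ)/def2-SVP in the gas phase for the hydrogen member, 42.9 kcal/mol, is lower than that for the hydroxy member, 50.0 kcal/mol. For the size of the effect the calculation gives that the barrier in electronic energy above the minimum at the reactant end of the path at ωB97M-V/def2-TZVP//B3LYP-D3(BJ)/def2-SVP in the gas phase of the hydroxy member lies 7.1 kcal/mol above that of the hydrogen member. On that margin, the blind forecast of 3.0 kcal/mol for the gap by which the hydrogen member would lie below the other, both barriers taken in electronic energy above the minimum at the reactant end of the path at ωB97M-V/def2-TZVP//B3LYP-D3(BJ)/def2-SVP in the gas phase, came out 4.1 kcal/mol too small.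

Where does each step end? According to the calculation, the reaction energy in electronic energy between the minima at the two ends of the path at ωB97M-V/def2-TZVP//B3LYP-D3(BJ)/def2-SVP in the gas phase for the hydrogen member, 4.4 kcal/mol, and that for the hydroxy member, 3.6 kcal/mol, are about the same.

Next the two transition states, in each of which the reacting atoms form a ring of four. C9-C4 is the bond to ask about, with the changed group standing on one of its ends. The calculation finds that the transition state is central in both members. A word on the yardstick: the bond orders are of Wiberg's kind, in the IAO basis, at B3LYP-D3(BJ)/def2-SVP. By that yardstick the calculation gives that the share of its change in bond order that C9-C4 has made at the transition state of the hydrogen member, 54%, is larger than that at the transition state of the hydroxy member, 48%.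

And the distance between the two ends at the transition state? In this pair the lower barrier in electronic energy above the minimum at the reactant end of the path at ωB97M-V/def2-TZVP//B3LYP-D3(BJ)/def2-SVP in the gas phase goes with the shorter C9-C4 distance at the transition state.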